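`C/[N:2]=[N+:6](\C)[N-:8]C(=O)C(F)(F)F.CO/[CH:7]=[CH:4]/C>>CO[C@H:7]1[N:8](C(=O)C(F)(F)F)[N:6](C)[N:2](C)[C@@H:4]1C`

`CC(=O)[N-:8]/[N+:6](C)=[N:2]/C.CO/[CH:7]=[CH:4]/C>>CO[C@H:7]1[N:8](C(C)=O)[N:6](C)[N:2](C)[C@@H:4]1C`

The pair shown is made of two reactions of a single class: from left to right as drawn, a 1,3-dipolar cycloaddition of an azimine to an alkene each time.

The trifluoroacetyl member and the acetyl member both use the same alkene and a chain of three nitrogen atoms. On the left-hand side of each reaction stand two separate molecules. One is the alkene, with a methoxy group on C7 and a methyl group on C4. The other is the azimine, with its nitrogen atoms in the order N2, N6, N8. N2 carries a methyl group and is double-bonded to N6. N6 carries a methyl group and the formal positive charge. N8 carries the formal negative charge and an acyl group. On the right-hand side of each reaction stands one molecule, a ring of five atoms: N8, N6, N2, C4 and C7. It carries no formal charges.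

Two new bonds close the ring: N2-C4 forms and N8-C7 forms. N2-N6 drops to a single bond, and C4-C7 drops to a single bond.

The one group changed is the acyl group on N8: trifluoroacetyl in the trifluoroacetyl member, acetyl in the acetyl member. The end carbon of this group bears three fluorine atoms in the trifluoroacetyl member and three hydrogen atoms in the acetyl member. On both sides of each reaction, the carbonyl carbon of the group is bonded directly to N8, an atom whose bonds change. The end carbon stands two bonds from N8.

For both members the reaction energy is taken between the separate, relaxed molecules of the two sides, right-hand side less left-hand side; the same structures, those optimised in the gas phase, are used in both media; which member has the lower, that is the more negative, reaction energy is said only for differences above 1.0 kcal/mol; only the medium changes; the reaction energies stay electronic and at B3LYP-D3(BJ)/def2-SVP.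

For the reaction energy in the gas phase the calculation returns -45.0 kcal/mol for the trifluoroacetyl member and -50.6 kcal/mol for the acetyl member; the two differ by 5.6 kcal/mol, with the acetyl member the lower.

In a conductor-like polarizable continuum model of toluene, -40.8 kcal/mol is computed as the reaction energy of the trifluoroacetyl member, -47.2 kcal/mol as that of the acetyl member: the acetyl member is lower in reaction energy by 6.4 kcal/mol.

The difference, the acetyl member's reaction energy less the trifluoroacetyl member's, is itself a reaction energy: that of a formal exchange, the acetyl member's reaction run forwards and the trifluoroacetyl member's run backwards.

The step from the gas phase to the conductor-like model of toluene changes the reaction energy of the trifluoroacetyl member by +4.2 kcal/mol and that of the acetyl member by +3.4 kcal/mol; the difference between the two changes by 0.8 kcal/mol, from -5.6 kcal/mol to -6.4 kcal/mol.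

From 214 reactions of this class 289 pairs were formed and counted: this change of medium shifts a reaction energy by 3.3 kcal/mol and the difference within a pair by 0.5 kcal/mol, median sizes; in eight pairs out of ten the difference changes by at most 0.9 kcal/mol; a lower member is named in the gas phase in 224 pairs; in the conductor-like model of toluene that member stays lower in 207, gives way in none, and the call is too close in 17; this pair is part of that count.

If the pair is a new one of this class, the difference in the gas phase is kept as the estimate in the conductor-like model of toluene, with 0.9 kcal/mol either way covering eight cases out of ten; the lower member stays the lower in 207 of 224 pairs that can be ranked; single reaction energies are shifted at least twice as much, 3.3 kcal/mol against 0.5 kcal/mol in the median; the 0.9 kcal/mol reflects how the differences scatter, not how accurate the continuum model is.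

This pair's own difference changes by 0.8 kcal/mol between the two settings, within the rule's 0.9 kcal/mol; the ranking is the same both times: the acetyl member lies lower in the gas phase and in the conductor-like model of toluene.

How often such an estimate holds was counted on some computed cases of the class; for further cases it may hold less often.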